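Question: which bonds change in `CC(=O)OC[C:3](=O)[O:2]/[C:1](C)=[CH:4]\[C:9](C(F)(F)F)=[O:8]>>CC(=O)OC[C:3](=O)[O:8]/[C:9](C(F)(F)F)=[CH:4]\[C:1](C)=[O:2]`, and how high is the barrier of this step?

Answer: O8-C3 forms and O2-C3 breaks. These are the two bonds that the drawn structures make and break: C3 leaves O2 and ends up on O8. C3 is the carbonyl carbon of the group that migrates. It keeps its own carbonyl oxygen and its methylene group, and the acetate ester on that methylene group stays as drawn on both sides.

Now the chain between the two oxygens. In the reactant, O2 is the ester oxygen, bonded to C3 and to C1. C1 carries a methyl group and a double bond to C4. C4 bears a hydrogen and is joined by a single bond to C9, and C9 carries the trifluoromethyl group and a double bond to O8. The reactant is thus an enol ester at the methyl end and a trifluoromethyl ketone at the other end. As drawn, O2 and C9 stand on the same side of the C4-C1 double bond.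

The change of partner at the two oxygens rewrites this chain. C1-O2 rises to a double bond, and C4-C1 drops to a single bond. C9-C4 rises to a double bond, and O8-C9 drops to a single bond. The product is an enol ester at the trifluoromethyl end and a methyl ketone at the other end, with O8 and C1 on the same side of the C9-C4 double bond. Reactant and product are isomers, and all six bonds belong to the one step.

How high is the saddle point on the way from O2 to O8?

Energies are electronic, at B3LYP-D3(BJ)/def2-SVP; the barrier is counted from the minimum at the reactant end of the path; each number in a solvent rests on single points at the gas-phase geometries and is set against the gas phase; 0.5 kcal/mol or less counts as about the same. For the transfer of C3 from O2 to O8 the calculation gives a barrier of 12.6 kcal/mol in the gas phase. In acetonitrile the conductor-like model raises the barrier by 1.4 kcal/mol and SMD raises it by 1.1 kcal/mol. In toluene the conductor-like model raises the barrier by 0.8 kcal/mol and SMD raises it by 0.4 kcal/mol: the second counts as about the same as in the gas phase. Acetonitrile leaves the barrier 0.6 kcal/mol above where toluene leaves it, both in the conductor-like model. By charge is meant the IAO charge. The labelled atoms are the carbonyl carbon C3, the oxygens O2 and O8, and the carbons C1, C4 and C9 of the chain between them, and at them O8-C3 forms, O2-C3 breaks, C9-C4 and C1-O2 rise to double bonds, and O8-C9 and C4-C1 drop to single bonds. At the transition state the labelled atoms bear 0.11 e more charge, signs aside, than at the reactant end of the path. In every 100 steps computed alike whose labelled atoms bear over 0.10 e more charge, signs aside, at the transition state, acetonitrile in the conductor-like model lowers the barrier in 62, raises it in 17 and leaves it about the same in 21: this step belongs to the 17 with the higher barrier; in SMD acetonitrile raises this step's barrier.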